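`CC[C@@:2]1(C(F)(F)F)[CH2:3][C:8](=O)[O:4]1>>CC[C:2](C(F)(F)F)=[O:4].O=[C:8]=[CH2:3]`

`CC[C@@:2]1(c2cc(F)cc(F)c2)[CH2:3][C:8](=O)[O:4]1>>CC[C:2](c1cc(F)cc(F)c1)=[O:4].O=[C:8]=[CH2:3]`

The two reactions drawn here belong to one class: read from left to right, each is a [2+2] cycloreversion of a beta-lactone to a ketene and a carbonyl compound.

One swap separates the two drawings: the group on C2. The first drawn reaction is the trifluoromethyl member, with a trifluoromethyl group on that atom, and the second is the 3,5-difluorophenyl member, with a 3,5-difluorophenyl group there. Apart from that group, the two reactants are drawn alike.

Each reactant is a beta-lactone, a four-membered ring with one oxygen in it. Going round the ring, the atoms are C2, C3, C8 and O4. C2 is a quaternary carbon: it carries an ethyl group and the varied group, and its ring neighbours are C3 and O4. C3 is a methylene carbon. C8 is the lactone carbonyl carbon, with its own oxygen outside the ring, and its ring neighbours are C3 and O4.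

In both members, two bonds break, C3-C2 and O4-C8, and no new bond joins atoms that were apart. C3-C8 rises to a double bond, and so does C2-O4. The varied group sits directly on C2, a reacting atom: one end of the breaking bond C3-C2 and of C2-O4.

C2 and O4 end up as the carbonyl group of a ketone that keeps the ethyl group and the varied group on C2, each member giving its own ketone. C3 and C8 end up as ketene, the same molecule in both members.

Both kinds of energy rest on the geometries computed at B3LYP-D3(BJ)/def2-SVP, and the harmonic frequencies are computed there too; both members' barriers are counted from the reactant at its lowest located minimum; which barrier is the lower is said only for gaps over 1.0 kcal/mol; every barrier below is computed at B3LYP-D3(BJ)/def2-SVP in the gas phase; the zero-point-corrected energy is the electronic energy plus the zero-point energy of the harmonic vibrations.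

The trifluoromethyl member comes to a barrier of 56.0 kcal/mol in electronic energy, the 3,5-difluorophenyl member to one of 49.1 kcal/mol; between the two lies a gap of 6.9 kcal/mol, the 3,5-difluorophenyl member being the lower.

For the trifluoromethyl member the barrier in the zero-point-corrected energy is 52.9 kcal/mol, for the 3,5-difluorophenyl member it is 46.3 kcal/mol: the 3,5-difluorophenyl member has the lower barrier, by 6.6 kcal/mol.

Going from electronic energy to the zero-point-corrected energy, the barrier of the trifluoromethyl member moves by -3.1 kcal/mol, that of the 3,5-difluorophenyl member by -2.8 kcal/mol; the gap between the two, counted as the 3,5-difluorophenyl member's barrier less the trifluoromethyl member's, changes from -6.9 kcal/mol to -6.6 kcal/mol, by 0.3 kcal/mol.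

Taking the counted pairs of the class together, 170 pairs of 138 reactions, 3.0 kcal/mol is the median size of a barrier's move and 0.2 kcal/mol that of a gap's; eight of ten gaps move by 0.5 kcal/mol or less; where the gap is called in electronic energy, in 129 pairs, the order holds in the zero-point-corrected energy in 124, turns in none and is too close to call in 5; the count takes in this pair too.

Should a further pair of this class come up, the gap in electronic energy carries over to the zero-point-corrected energy as it is, within 0.5 kcal/mol in eight cases of ten; a barrier by itself moves by 3.0 kcal/mol in the median, at least twice as far as a gap (0.2 kcal/mol); these numbers leave aside how near the harmonic treatment comes to the truth.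

Here the gap moves by 0.3 kcal/mol, which is within the allowance of 0.5 kcal/mol; the 3,5-difluorophenyl member has the lower barrier in electronic energy and in the zero-point-corrected energy alike: the order holds.

How often such an estimate holds was counted on some computed cases of the class; for further cases it may hold less often.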